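`[CH:5]#[N+:7][O-:3].COC(=O)[C:8]1=[CH:2]CCC1=O>>COC(=O)[C@@:8]12C(=O)CC[C@@H:2]1[O:3][N:7]=[CH:5]2`

`[CH:5]#[N+:7][O-:3].C[C:8]1=[CH:2]CCC1=O>>C[C@@:8]12C(=O)CC[C@@H:2]1[O:3][N:7]=[CH:5]2`

Read from left to right, both reactions drawn here are of one class: each is a 1,3-dipolar cycloaddition of a nitrile oxide to an alkene.

Same in both: the nitrile oxide, the bare parent with a hydrogen on C5, C5 triply bonded to N7, and N7 carrying O3, drawn with a positive charge on N7 and a negative one on O3. Same too: the core of the partner, a cyclopentenone, meaning a five-membered carbon ring with a ketone and a C8-C2 double bond, C8 right next to the ketone carbon and C2 carrying a hydrogen. Two bonds form in each reaction: C5-C8 and O3-C2. No bond breaks in the drawing. C8-C2 drops to a single bond, and C5-N7 goes from triple to double. The one change is the group on C8: the methoxycarbonyl member has a methoxycarbonyl group there, the methyl member a methyl group. That group sits directly on an atom that gains a bond. Each product is a bicycle: a new five-membered ring of C5, N7, O3, C2 and C8, fused along C8-C2 to the carbocycle, whose ketone stays. C8 ends up with four carbon neighbours, the group among them; C2 keeps its hydrogen and now holds O3.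

Each structure is the one optimised at B3LYP-D3(BJ)/def2-SVP, whatever the level of its energy; the kind of energy and the medium stay the same throughout: electronic energy, in the gas phase; at 1.0 kcal/mol or less a gap counts as too close to call; either member's barrier starts from the separated molecules.

For the methoxycarbonyl member the barrier at B3LYP-D3(BJ)/def2-SVP is 7.4 kcal/mol, for the methyl member it is 10.6 kcal/mol: the two lie 3.2 kcal/mol apart, and the methoxycarbonyl member has the lower barrier.

At ωB97M-V/def2-TZVP the barrier is 11.3 kcal/mol for the methoxycarbonyl member and 14.7 kcal/mol for the methyl member: the two lie 3.4 kcal/mol apart, and the methoxycarbonyl member has the lower barrier.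

The methoxycarbonyl member's barrier moves by +3.9 kcal/mol from B3LYP-D3(BJ)/def2-SVP to ωB97M-V/def2-TZVP, the methyl member's by +4.1 kcal/mol; with its sign, as the methyl member's barrier less the methoxycarbonyl member's, the gap reads +3.2 kcal/mol and then +3.4 kcal/mol: a move of 0.2 kcal/mol.

Taking the counted pairs of the class together, 781 pairs of 884 reactions, a single barrier moves by a median of 4.8 kcal/mol, the gap of a pair by a median of 0.3 kcal/mol, signs left aside; eight of ten gaps stay within 0.6 kcal/mol; counted over the 445 pairs whose gap is called at B3LYP-D3(BJ)/def2-SVP: the same order at ωB97M-V/def2-TZVP in 409, the other order in none, too close to call in 36; this pair is among those counted.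

Turning to a further pair of the class, carry the gap over from B3LYP-D3(BJ)/def2-SVP to ωB97M-V/def2-TZVP unchanged and allow 0.6 kcal/mol, which covers eight cases of ten; against a gap's 0.3 kcal/mol, a barrier's own median move is 4.8 kcal/mol: twice as much or more; the 0.6 kcal/mol comes from the spread of the gaps' moves and says nothing of the error of either level.

For this pair the gap's move is 0.2 kcal/mol: within the 0.6 kcal/mol that covers eight cases of ten; the methoxycarbonyl member has the lower barrier at B3LYP-D3(BJ)/def2-SVP and at ωB97M-V/def2-TZVP alike: the order holds.

How often such an estimate holds was counted on some computed cases of the class; for further cases it may hold less often.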